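All four paths start from the same two molecules, `C[N+:2](=[CH2:1])[N-:8]C(=O)C(F)(F)F` and `CO[CH:6]=[CH2:4]`. The dipole carries a positive formal charge on N2 and a negative one on N8; N2 also bears a methyl group and the methylene end C1, while N8 bears the trifluoroacetyl group. The alkene, methyl vinyl ether, has its methoxy group on C6 and an unsubstituted methylene end at C4. Each path joins these molecules through two new bonds, and the product in every case is a five-membered ring with two adjacent nitrogen atoms. In every path, C1-N2 drops to a single bond, and C6-C4 drops to a single bond.

The fork lies in which ends meet. One orientation is drawn as `C[N+:2](=[CH2:1])[N-:8]C(=O)C(F)(F)F.CO[CH:6]=[CH2:4]>>CO[C@H:6]1[CH2:1][N:2](C)[N:8](C(=O)C(F)(F)F)[CH2:4]1`: C1-C6 forms and N8-C4 forms, giving `CO[C@H]1CN(C)N(C(=O)C(F)(F)F)C1` on the endo substituted carbon at carbon path and `CO[C@@H]1CN(C)N(C(=O)C(F)(F)F)C1` on the exo substituted carbon at carbon path. These products are mirror images, and since the reactants are achiral, each of these paths gives both. The other orientation is drawn as `C[N+:2](=[CH2:1])[N-:8]C(=O)C(F)(F)F.CO[CH:6]=[CH2:4]>>CO[C@H:6]1[N:8](C(=O)C(F)(F)F)[N:2](C)[CH2:1][CH2:4]1`: C1-C4 forms and N8-C6 forms, and the endo substituted carbon at nitrogen path and the exo substituted carbon at nitrogen path both lead to `CO[C@@H]1CCN(C)N1C(=O)C(F)(F)F`. Within each orientation, the two paths share their new bonds and differ by the names endo and exo, with methoxy as the reference group. How far has each new bond come at each transition state? How high is each barrier? Does the choice of bonds or the choice of endo or exo separate the barriers? And what of the reaction energies?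

Following the new bonds calls for one convention: by bond order is meant the Wiberg bond order in the IAO basis, at B3LYP-D3(BJ)/def2-SVP.

The optimised saddle point of the endo structure in the carbon at carbon orientation has C1-C6 at 2.11 Å and N8-C4 at 2.25 Å at the transition state of the endo substituted carbon at carbon path. C1-C6 has covered 42% of the way to its product bond order, and N8-C4 has covered 31% of the way to its product bond order. Its exo partner shows C1-C6 at 2.14 Å and N8-C4 at 2.20 Å at the transition state of the exo substituted carbon at carbon path. C1-C6 has covered 42% of the way to its product bond order, and N8-C4 has covered 32% of the way to its product bond order.

The other orientation brings a different pair of bonds to the saddle point. The calculation places C1-C4 at 2.02 Å and N8-C6 at 2.65 Å at the transition state of the endo substituted carbon at nitrogen path. C1-C4 has covered 48% of the way to its product bond order, and N8-C6 has covered 14% of the way to its product bond order. For the exo counterpart, the optimised structure has C1-C4 at 2.01 Å and N8-C6 at 2.67 Å at the transition state of the exo substituted carbon at nitrogen path. C1-C4 has covered 49% of the way to its product bond order, and N8-C6 has covered 13% of the way to its product bond order.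

How high, then, are the barriers? Energies enter here: the level is ωB97M-V/def2-TZVP//B3LYP-D3(BJ)/def2-SVP in the gas phase, the energies are given in electronic energy and a barrier is counted from the separated molecules, unless something else is named. Side by side, in rising order of the barrier in electronic energy above the separated molecules at ωB97M-V/def2-TZVP//B3LYP-D3(BJ)/def2-SVP in the gas phase: the endo substituted carbon at nitrogen path, 5.2 kcal/mol; the exo substituted carbon at nitrogen path, 7.1 kcal/mol; the exo substituted carbon at carbon path, 17.5 kcal/mol, and the endo substituted carbon at carbon path, 17.8 kcal/mol, about the same. Between the two paths that make N8-C6, the endo substituted carbon at nitrogen path is favoured over the exo substituted carbon at nitrogen path, of the paths computed. The barrier in electronic energy above the separated molecules at ωB97M-V/def2-TZVP//B3LYP-D3(BJ)/def2-SVP in the gas phase of the endo substituted carbon at nitrogen path lies 1.9 kcal/mol below that of the exo substituted carbon at nitrogen path. Across the two orientations, the barrier in electronic energy above the separated molecules at ωB97M-V/def2-TZVP//B3LYP-D3(BJ)/def2-SVP in the gas phase of the endo substituted carbon at nitrogen path lies 12.3 kcal/mol below that of the exo substituted carbon at carbon path.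

What separates the transition states in their bonds? Of the two new bonds on the paths that make N8-C6, at the transition state of the endo substituted carbon at nitrogen path, N8-C6 is less advanced than C1-C4, and at the transition state of the exo substituted carbon at nitrogen path, C1-C4 is further along than N8-C6. As for the position along each path, the transition state is early in all four paths.

Now the products. In rising order of the reaction energy in electronic energy between the separate, relaxed molecules of the two sides at ωB97M-V/def2-TZVP//B3LYP-D3(BJ)/def2-SVP in the gas phase: the endo substituted carbon at nitrogen path, -48.4 kcal/mol, and the exo substituted carbon at nitrogen path, -48.4 kcal/mol, about the same; the endo substituted carbon at carbon path, -43.1 kcal/mol, and the exo substituted carbon at carbon path, -43.1 kcal/mol, about the same. Does the reaction energy go along with the barrier here?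

Among the four paths, in every pair that differs in both, the lower barrier in electronic energy above the separated molecules at ωB97M-V/def2-TZVP//B3LYP-D3(BJ)/def2-SVP in the gas phase goes with the lower reaction energy between the separate, relaxed molecules of the two sides; in one further pair the barrier differs though the reaction energy does not.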